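Notes to self on the azide plus alkene ring closure, `N#CC[N:3]=[N+:6]=[N-:8].COC[C:7](C)=[CH2:9]>>COC[C@:7]1(C)[N:3](CC#N)[N:6]=[N:8][CH2:9]1`.

Start with what sits where. The azide `N#CC[N:3]=[N+:6]=[N-:8]` carries a cyanomethyl group on N3; N6 is the middle nitrogen and N8 the free end. The alkene `[CH2:9]=[C:7](C)COC` has a methyl and a methoxymethyl group on C7, while C9 is a plain methylene end. N3-C7 forms and N8-C9 forms, and C7-C9 and N3-N6 each drop to a single bond. The product `COC[C@@:7]1(C)[CH2:9][N:8]=[N:6][N:3]1CC#N` is a ring of five atoms, and C7 ends up bonded to four non-hydrogen neighbours. The reacting atoms form a ring of five atoms at the saddle point as well.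

What would one guess from the drawing alone? The forecaster reasoned that both new bonds close in one transition state, with a cost expected for bending the azide and giving up its internal stabilisation. The forecaster thought the cyanomethyl group should make the azide a good partner for an alkene with two alkyl-type groups on C7. Against that, it reasoned that N3 would find a cramped approach to the doubly substituted C7. The forecaster concluded that the barrier should lie somewhat above that of the simplest azide and alkene pair. For the energy of reaction, the forecaster argued that swapping two pi bonds for two sigma bonds should release energy, but that the quaternary carbon, the ring and the lost azide stabilisation would temper the release.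

Now the convention: energies are given in electronic energy at ωB97M-V/def2-TZVP//B3LYP-D3(BJ)/def2-SVP in the gas phase, unless something else is named, and a barrier is counted from the separated molecules. For this saddle point the calculation finds a barrier in electronic energy above the separated molecules at ωB97M-V/def2-TZVP//B3LYP-D3(BJ)/def2-SVP in the gas phase that comes to 14.0 kcal/mol. On the height of the climb, the blind forecast of 21.0 kcal/mol for the barrier in electronic energy above the separated molecules at ωB97M-V/def2-TZVP//B3LYP-D3(BJ)/def2-SVP in the gas phase was 7.0 kcal/mol too high. The other side of the step shows a reaction energy of -36.6 kcal/mol in electronic energy between the separate, relaxed molecules of the two sides at ωB97M-V/def2-TZVP//B3LYP-D3(BJ)/def2-SVP in the gas phase. The blind forecast of -24.0 kcal/mol for the reaction energy in electronic energy between the separate, relaxed molecules of the two sides at ωB97M-V/def2-TZVP//B3LYP-D3(BJ)/def2-SVP in the gas phase was 12.6 kcal/mol too high.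

That one barrier is a single entry among several for the same geometries: keeping the structures of the saddle point and of the minima on both sides as B3LYP-D3(BJ)/def2-SVP gave them, the barrier in electronic energy above the separated molecules in the gas phase is 6.5 kcal/mol at B3LYP-D3(BJ)/def2-SVP, 12.0 kcal/mol at B3LYP-D3(BJ)/def2-TZVP, 16.4 kcal/mol at M06-2X/def2-TZVP, 10.8 kcal/mol at ωB97X-D/def2-SVP and 14.0 kcal/mol at ωB97M-V/def2-TZVP. Seen as shifts against the geometry's own level, going from B3LYP-D3(BJ)/def2-SVP to B3LYP-D3(BJ)/def2-TZVP//B3LYP-D3(BJ)/def2-SVP, in electronic energy in the gas phase, raises the barrier, counted from the separated molecules, by 5.5 kcal/mol. With the other functional on the same structures, going from B3LYP-D3(BJ)/def2-SVP to M06-2X/def2-TZVP//B3LYP-D3(BJ)/def2-SVP, in electronic energy in the gas phase, raises the barrier, counted from the separated molecules, by 9.9 kcal/mol. Staying with the geometry's basis set, going from B3LYP-D3(BJ)/def2-SVP to ωB97X-D/def2-SVP//B3LYP-D3(BJ)/def2-SVP, in electronic energy in the gas phase, raises the barrier, counted from the separated molecules, by 4.4 kcal/mol.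

The medium comes at the end. For acetonitrile, going from the gas phase to a conductor-like polarizable continuum model of acetonitrile at B3LYP-D3(BJ)/def2-SVP, in electronic energy, raises the barrier, counted from the separated molecules, by 3.4 kcal/mol, and going from the gas phase to the SMD (solvation model based on density) continuum model of acetonitrile at B3LYP-D3(BJ)/def2-SVP, in electronic energy, raises the barrier, counted from the separated molecules, by 2.0 kcal/mol. For toluene, going from the gas phase to a conductor-like polarizable continuum model of toluene at B3LYP-D3(BJ)/def2-SVP, in electronic energy, raises the barrier, counted from the separated molecules, by 1.8 kcal/mol. With the second model of toluene, going from the gas phase to the SMD (solvation model based on density) continuum model of toluene at B3LYP-D3(BJ)/def2-SVP, in electronic energy, moves the barrier, counted from the separated molecules, by 0.3 kcal/mol, which counts as about the same.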